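The bonds to make and break can be read from `[CH2:1]=[O+:7][O-:3].[OH2:8]>>[CH2:1]([O:7][OH:3])[OH:8]`: C1-O8 and O3-H8 form, and O8-H8 breaks.

The step drawn here, read from left to right, is an addition of the O-H bond of a single water or alcohol molecule across a carbonyl oxide, computed in the gas phase.

What are the two molecules on the left? `[CH2:1]=[O+:7][O-:3]` is the carbonyl oxide. Its C1 is a methylene end, doubly bonded to O7, which carries a formal positive charge, and O3 is the terminal oxygen, with a formal negative charge. `[OH2:8]` is the water molecule, in which O8 holds H8 and one further hydrogen.

What stands on the right? One molecule, `[OH:8][CH2:1][O:7][OH:3]`, with a hydroxyl group and a hydroperoxide group on the same carbon. In it O8 is the hydroxyl oxygen, and O7 and O3 are the two oxygens of the hydroperoxide group, with the former H8 on O3.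

What else differs between the two drawings? C1-O7 drops to a single bond. The formal charges on O7 and O3 are gone.

Both reaction energies are differences between the separate, relaxed molecules of the two sides, product side less reactant side; in this class two molecules become one; geometries, harmonic frequencies and energies are all computed at B3LYP-D3(BJ)/def2-SVP in the gas phase; each species counts as an ideal gas at 1 atm, 298.15 K.

For this step the calculation gives a reaction energy of -53.7 kcal/mol in electronic energy and of -39.1 kcal/mol in free energy: its correction is +14.6 kcal/mol.

By itself the entropy term is +10.8 kcal/mol: of two molecules' translation and rotation only one molecule's is left in the product; beside the entropy term stands +3.8 kcal/mol of zero-point energy and thermal enthalpy.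

Across all classes, over 22,021 computed steps in which two molecules become one (none larger than 28 non-hydrogen atoms), the corrections centre on a median of +18.1 kcal/mol, with four in five between +16.1 kcal/mol and +19.7 kcal/mol; so a step of no known class is estimated by its electronic reaction energy plus 18.1 kcal/mol, with 2.0 kcal/mol as the margin. The margin is too narrow for some kinds of joining, though, whose correction is only about 15 kcal/mol.

In this class by itself 95 steps are counted: a median correction of +15.4 kcal/mol, with four in five from +13.6 kcal/mol to +16.6 kcal/mol; this step lies inside that range.

With the class known, add 15.4 kcal/mol to a further step's electronic reaction energy to get the one in free energy, with a margin of 1.8 kcal/mol (how far that range reaches from its median); a margin here is on the correction alone, not on the reaction energy's own accuracy.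

For this step the count of molecules alone leads to -35.6 kcal/mol, the calculation to -39.1 kcal/mol: a gap of 3.5 kcal/mol, outside the count's margin of 2.0 kcal/mol.

The class's rule, worked likewise: -53.7 kcal/mol plus 15.4 kcal/mol gives -38.3 kcal/mol, 0.8 kcal/mol from the computed -39.1 kcal/mol, inside the class's margin of 1.8 kcal/mol; the nearer estimate is the class's.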